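Notes on `N#CC[C@H:5]1[CH:3]=[CH:4][CH2:1][S:9]1(=O)=O`: C5 carries the cyanomethyl group and a hydrogen and sits right next to S9, which holds two oxygens. On the other side of S9 stands C1, a plain methylene. C3 and C4 are the two alkene carbons between them. The drawn molecule is a five-membered ring.

Going to `[CH2:1]=[CH:4]/[CH:3]=[CH:5]\CC#N` and `O=[S:9]=O`, two bonds break: C5-S9 and C1-S9. C5-C3 rises to a double bond, C4-C1 rises to a double bond, and C3-C4 drops to a single bond. The ring is gone and sulfur dioxide leaves as its own molecule.

Open for me: how high is the saddle point of this step? What happens to that height from one kind of energy to the next? And from which point does the count start?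

For these notes, energies are given in electronic energy at ωB97M-V/def2-TZVP//B3LYP-D3(BJ)/def2-SVP in the gas phase, unless something else is named, and a barrier is counted from the reactant at its lowest located minimum. The plain starting figure for this step is a 40.0 kcal/mol barrier in electronic energy above the reactant at its lowest located minimum at ωB97M-V/def2-TZVP//B3LYP-D3(BJ)/def2-SVP in the gas phase.

Zero-point energy is the next stop, and there the step carries a 37.8 kcal/mol barrier in electronic energy with zero-point energy above the reactant at its lowest located minimum at ωB97M-V/def2-TZVP//B3LYP-D3(BJ)/def2-SVP in the gas phase. As a shift, going from electronic energy to electronic energy with zero-point energy at B3LYP-D3(BJ)/def2-SVP in the gas phase lowers the barrier, counted from the reactant at its lowest located minimum, by 2.2 kcal/mol.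

Enthalpy comes after that, and the climb comes out as a 38.3 kcal/mol barrier in enthalpy above the reactant at its lowest located minimum at ωB97M-V/def2-TZVP//B3LYP-D3(BJ)/def2-SVP in the gas phase. Seen as a correction, going from electronic energy to enthalpy at B3LYP-D3(BJ)/def2-SVP in the gas phase lowers the barrier, counted from the reactant at its lowest located minimum, by 1.7 kcal/mol.

Now free energy, with harmonic modes to begin with: the calculation has a 36.7 kcal/mol barrier in free energy (harmonic, 1 atm) above the reactant at its lowest located minimum at ωB97M-V/def2-TZVP//B3LYP-D3(BJ)/def2-SVP in the gas phase. The matching shift: going from electronic energy to free energy (harmonic, 1 atm) at B3LYP-D3(BJ)/def2-SVP in the gas phase lowers the barrier, counted from the reactant at its lowest located minimum, by 3.3 kcal/mol.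

With the low modes treated separately, the same saddle point stands at a 37.0 kcal/mol barrier in free energy (low modes after Grimme, 1 atm) above the reactant at its lowest located minimum at ωB97M-V/def2-TZVP//B3LYP-D3(BJ)/def2-SVP in the gas phase. For that treatment, going from electronic energy to free energy (low modes after Grimme, 1 atm) at B3LYP-D3(BJ)/def2-SVP in the gas phase lowers the barrier, counted from the reactant at its lowest located minimum, by 3.0 kcal/mol.

A standard state fixes the pressure or concentration at which each species is taken when its free energy is quoted, and for a dissolved species that is a chosen concentration. On the concentration scale, the step has a 36.7 kcal/mol barrier in free energy (harmonic, 1 M) above the reactant at its lowest located minimum at ωB97M-V/def2-TZVP//B3LYP-D3(BJ)/def2-SVP in the gas phase and a 37.0 kcal/mol barrier in free energy (low modes after Grimme, 1 M) above the reactant at its lowest located minimum at ωB97M-V/def2-TZVP//B3LYP-D3(BJ)/def2-SVP in the gas phase.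

Last question: the zero. One molecule goes in, so the matter of separated partners falls away. Every barrier so far stands on the reactant at its lowest located minimum. The minimum at the reactant end of the path is a starting point of its own, and from there the step has a 40.0 kcal/mol barrier in electronic energy above the minimum at the reactant end of the path at ωB97M-V/def2-TZVP//B3LYP-D3(BJ)/def2-SVP in the gas phase.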